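`C[C:3](C)([C:6]#N)[CH:1](O)[C:4](N)=O`

Before any figure is quoted, what has to happen to the bonds? C3-C6 breaks and C1-C4 breaks, while C4-C6 forms; between them, C3-C1 rises to a double bond. The starting molecule is `C[C:3](C)([C:6]#N)[CH:1](O)[C:4](N)=O`. In it C3 carries two methyl groups and the cyano carbon C6, and its neighbour C1 carries a hydroxyl group and the amide carbon C4. The cyano group leaves C3, the amide group leaves C1, and the two departing carbons join each other. What remains is `C[C:3](C)=[CH:1]O`, and the joined fragments are `N#[C:6][C:4](N)=O`.

What shape does the saddle point take? The reacting atoms C1, C3, C6 and C4 form a ring of four atoms there. The saddle point and the minima on both sides of it were optimised at B3LYP-D3(BJ)/def2-SVP; every other level is a single point on those geometries.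

Now a sceptic has to ask what a barrier means here, and from where it is counted. The convention: what follows is electronic energy at B3LYP-D3(BJ)/def2-SVP in the gas phase wherever nothing else is named, with each barrier counted from the minimum at the reactant end of the path.

How does the barrier depend on the level chosen? Which of the other levels alters it, in which direction, and by how much? Take the levels in turn, starting with the one that keeps the basis set of the geometry. Set against B3LYP-D3(BJ)/def2-SVP, B3LYP/def2-SVP//B3LYP-D3(BJ)/def2-SVP moves the barrier, counted from the minimum at the reactant end of the path, by 0.6 kcal/mol, which counts as about the same, both in electronic energy in the gas phase. Next comes a level with another basis set: set against B3LYP-D3(BJ)/def2-SVP, M06-2X/def2-TZVP//B3LYP-D3(BJ)/def2-SVP raises the barrier, counted from the minimum at the reactant end of the path, by 3.8 kcal/mol, both in electronic energy in the gas phase. The third keeps that basis set: set against B3LYP-D3(BJ)/def2-SVP, ωB97M-V/def2-TZVP//B3LYP-D3(BJ)/def2-SVP raises the barrier, counted from the minimum at the reactant end of the path, by 1.9 kcal/mol, both in electronic energy in the gas phase.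

What, then, are the heights themselves? In the same order, on the geometries optimised at B3LYP-D3(BJ)/def2-SVP, the saddle point's and those of the minima on both sides, the barrier in electronic energy above the minimum at the reactant end of the path in the gas phase comes to 84.5 kcal/mol at B3LYP-D3(BJ)/def2-SVP, 85.2 kcal/mol at B3LYP/def2-SVP, 88.3 kcal/mol at M06-2X/def2-TZVP and 86.4 kcal/mol at ωB97M-V/def2-TZVP.

One question is left: where does the product end of the path lie relative to the reactant end? At the geometry's own level the calculation finds a reaction energy in electronic energy between the minima at the two ends of the path at B3LYP-D3(BJ)/def2-SVP in the gas phase that comes to 22.5 kcal/mol. The next level yields a reaction energy in electronic energy between the minima at the two ends of the path at B3LYP/def2-SVP//B3LYP-D3(BJ)/def2-SVP in the gas phase that comes to 20.1 kcal/mol. The third in the row has a reaction energy in electronic energy between the minima at the two ends of the path at M06-2X/def2-TZVP//B3LYP-D3(BJ)/def2-SVP in the gas phase that comes to 25.8 kcal/mol. For the fourth the computed result is a reaction energy in electronic energy between the minima at the two ends of the path at ωB97M-V/def2-TZVP//B3LYP-D3(BJ)/def2-SVP in the gas phase that comes to 26.3 kcal/mol.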